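Which bonds have to be made and which have to be broken between the labelled atoms of this reaction: `CC(C)c1cccc([C:10]2=[CH:9][C:8](=[O:7])[C:2](=[O:6])[O:5]2)c1>>CC(C)c1cccc([C:10]([CH:9]=[C:8]=[O:7])=[O:5])c1.[C-:2]#[O+:6]`?

As drawn, from left to right, this step is a loss of carbon monoxide from a furan-2,3-dione to an alpha-oxoketene.

Start with what is lost. Two bonds break, O5-C2 and C2-C8. Both end at C2, so what becomes of that carbon? It leaves the ring with O6, the oxygen doubly bonded to it, and that pair is the carbon monoxide on the right of the arrow.

Is a bond made between two atoms that were apart? Go through the products atom by atom and you will find that every bonded pair there is already bonded in the reactant. So no bond forms as drawn, and what you have to follow on the other side of the ledger are changes of order. C2-O6 rises to a triple bond. O5-C10 rises to a double bond, and O5 ends up bonded to C10 alone. C8-C9 rises to a double bond. C9-C10 drops to a single bond. C8-O7 is drawn as a double bond on both sides of the arrow, so the drawing gives you no change to name there.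

What are the molecules, then? The reactant is a five-membered ring with one oxygen in it and an aryl group on it. Walk round that ring and you meet C10, C9, C8, C2 and O5. C8 and C2 are neighbours, and each carries its own exocyclic oxygen, O7 on C8 and O6 on C2. The ring opens to an open chain, the alpha-oxoketene, in which C10 is a ketone carbon, C9 the carbon in the middle, and C8 with O7 the ketene end.

And what sits on the reacting atoms? C10 bears the aryl ring on both sides of the arrow. That aryl ring carries an isopropyl group, meta to the carbon joined to C10. C9 bears one hydrogen. C8 and C2 bear no group beyond their oxygens.

Counted from the minimum at the reactant end of the path, the energies are electronic, at B3LYP-D3(BJ)/def2-SVP in the gas phase; how far a bond has come is measured by the share made of its change in Wiberg bond order from end to end of the path. This step's barrier is 28.7 kcal/mol and its reaction energy +19.6 kcal/mol. The saddle point in numbers: O5-C2 2.07 Å (bond order 0.25) and C2-C8 2.09 Å (bond order 0.35).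

68%: so far, on the mean, the two breaking bonds have come at the saddle point; over 158 steps of the class, computed alike, the median is 69%, and the middle eight tenths run from 65% to 74%: this step lies inside that span. Of these steps the half with a reaction energy of +18.8 kcal/mol or under has its saddle points at a median of 67%, the other half at 72%: in this class the bonds have come less far at the saddle points of the less uphill steps; this step is of the more uphill half. Its class beside two others computed alike, in the order of their median reaction energies; each gives that median and the median of how far the bonds have come at the saddle points: a 1,3-dipolar cycloaddition of an azimine to an alkyne, 158 steps: -51.5 kcal/mol, 30%; a 1,3-dipolar cycloaddition of an azimine to an alkene, 45 steps: -26.9 kcal/mol, 39%; this step's class, 158 steps: +18.8 kcal/mol, 69%. Over the steps of this step's class the bond in O5-C2's place is the further along at the saddle point in 78 of every 100, the one in C2-C8's place in 0; in 22 the two are level or no call can be made; in this step O5-C2 is the further along. On a next step of this step's class allow for 5 points to either side of the class's median: eight of ten or more of its steps lie within that; less far the less uphill that next step is.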